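The reactant side as drawn holds two molecules, and the whole change is `Cl[C:5](=[CH2:7])[CH:9]=[O:3].C1CO[CH:2]=[CH:4]C1>>Cl[C:5]1=[CH:9][O:3][C@@H:2]2OCCC[C@@H:4]2[CH2:7]1`. One is an aldehyde whose carbonyl carbon is joined to a chlorine-bearing alkene carbon with a terminal methylene group; the other is a six-membered cyclic enol ether. Partner A is `[CH2:7]=[C:5](Cl)[CH:9]=[O:3]`, which bears O3, C5, C7 and C9, and partner B is `[CH:4]1=[CH:2]OCCC1`, which bears C2 and C4. Two bonds form, C7-C4 and O3-C2, and a second six-membered ring closes beside the ring of the enol ether. In the calculation, the reactant end of the path is one complex in which the two partners lie side by side.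

In the order reactant end of the path, transition state, product end, the bonds that change have these Wiberg orders (IAO basis, at B3LYP-D3(BJ)/def2-SVP): C7-C4 0.00, 0.55, 0.99; O3-C2 0.00, 0.15, 0.88; C5-C9 1.01, 1.30, 1.76; C7-C5 1.85, 1.33, 1.02; C9-O3 1.88, 1.59, 1.07; C4-C2 1.82, 1.34, 0.97.

C7 is the terminal methylene carbon of partner A, and C4 is the alkene carbon of partner B that is not joined to the ring oxygen; O3 is the aldehyde oxygen. For these two contacts, among the bonds that form or break the one furthest along at the transition state is C7-C4, which forms, at 55% of its change in bond order; the one least far along is O3-C2, which forms, at 17%. At the endo saddle point the reacting atoms form a ring of six atoms, which includes the carbon-carbon double bond of each molecule. For the two carbon skeletons, to reach its shape at the transition state partner A needs 17.8 kcal/mol of electronic energy and partner B 12.1 kcal/mol at B3LYP-D3(BJ)/def2-SVP in the gas phase: the larger part of the distortion is partner A's. Set against that cost, the computed saddle point has an electronic interaction energy of -17.1 kcal/mol between the two distorted partners at the transition state at B3LYP-D3(BJ)/def2-SVP in the gas phase.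

The IAO charges on the labelled atoms, at B3LYP-D3(BJ)/def2-SVP, in e, again at the reactant end of the path, the transition state and the product end: C7 -0.25, -0.20, -0.24; C5 -0.05, -0.14, -0.10; C9 0.26, 0.17, 0.03; O3 -0.38, -0.48, -0.35; C4 -0.23, -0.18, -0.13; C2 0.05, 0.15, 0.27.

C2 is the alkene carbon of partner B that is bonded to the ring oxygen, and in the product it carries two oxygen atoms. According to the computed charges, on the way to the transition state C2 has become more positive by 0.10 e: the largest such shift among the labelled atoms. Added up over the changing bonds that end at one atom, the Wiberg orders at the reactant end of the path, at the transition state and at the product end come to: C2 (O3-C2 and C4-C2): 1.82, 1.49, 1.85, lowest at the transition state.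

The addition of the chloro-substituted aldehyde to the enol ether comes out with a 21.1 kcal/mol barrier in electronic energy above the separated molecules at ωB97M-V/def2-TZVP//B3LYP-D3(BJ)/def2-SVP in the gas phase.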